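The reacting atoms of the azomethine ylide `C/[N+:9]([CH2-:3])=[CH:2]\[C:8](C)=O` are its two ends, C2 and C3, both bonded to N9, which also carries a methyl group. C2 bears a hydrogen and an acetyl group, whose carbonyl carbon is C8, while C3 is a bare methylene end. In the alkyne `c1coc([C:4]#[CH:1])n1`, C1 bears only hydrogen and C4 bears the oxazolyl ring. Two pairings of these ends are open, and each forms two bonds. On the substituted carbon at unsubstituted carbon path, C2 bonds to C1 and C3 bonds to C4: `C/[N+:9]([CH2-:3])=[CH:2]\[C:8](C)=O.c1coc([C:4]#[CH:1])n1>>C[N:9]1[CH2:3][C:4](c2ncco2)=[CH:1][C@@H:2]1[C:8](C)=O`. On the substituted carbon at substituted carbon path, C2 bonds to C4 and C3 bonds to C1: `C/[N+:9]([CH2-:3])=[CH:2]\[C:8](C)=O.c1coc([C:4]#[CH:1])n1>>C[N:9]1[CH2:3][CH:1]=[C:4](c2ncco2)[C@H:2]1[C:8](C)=O`. Each product is a five-membered ring that holds the nitrogen. In both, C1-C4, a triple bond in the alkyne, is a double bond in the ring, and C2-N9, a double bond in the ylide, is a single bond. The acetyl and oxazolyl groups stand on adjacent ring carbons in the second product, and in the first they are separated by the ring carbon that bears only hydrogen.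

From these structures the forecaster reasoned that the acetyl group would pull electron density out of the ylide and leave bare C3 as its most nucleophilic end. The forecaster reasoned that the oxazolyl ring would make terminal C1 the more electrophilic alkyne end, because attack there would place negative character on C4, where the ring could delocalize it. The natural pairing would then put C3 onto C1 and C2 onto C4. The forecaster argued that the rival pairing would leave charge on a terminal carbon with no stabilizing group. The forecaster expected that this electronic matching would give the substituted carbon at substituted carbon path the lower barrier. The forecaster judged that the same matching would fix the size of the gap between the two barriers.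

Unless something else is named, barriers are counted from the separated molecules and given in electronic energy, in the gas phase, at ωB97M-V/def2-TZVP//B3LYP-D3(BJ)/def2-SVP. The blind forecast that the substituted carbon at substituted carbon path would have the lower barrier does not hold: the barrier in electronic energy above the separated molecules at ωB97M-V/def2-TZVP//B3LYP-D3(BJ)/def2-SVP in the gas phase on the substituted carbon at unsubstituted carbon path, -0.2 kcal/mol, is lower than that on the substituted carbon at substituted carbon path, 1.0 kcal/mol. As for the size of the gap, the blind forecast of 2.0 kcal/mol for the gap by which the substituted carbon at substituted carbon path would lie below the other, both barriers taken in electronic energy above the separated molecules at ωB97M-V/def2-TZVP//B3LYP-D3(BJ)/def2-SVP in the gas phase, came out 3.2 kcal/mol too large.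

Each path is a single step with one transition state, and its two forming bonds can be inspected there. The yardstick for progress along a bond and for charge needs stating: bond orders are Wiberg bond orders in the IAO basis and charges are IAO charges, at B3LYP-D3(BJ)/def2-SVP. Of the forming bonds, C3-C4 at the transition state of the substituted carbon at unsubstituted carbon path, 2.39 Å, is shorter than C2-C1, 2.49 Å. On the rival path, C2-C4 at the transition state of the substituted carbon at substituted carbon path, 2.72 Å, is longer than C3-C1, 2.26 Å.

With energies at ωB97M-V/def2-TZVP, the substituted carbon at unsubstituted carbon path is favoured over the substituted carbon at substituted carbon path, of the paths computed, and the barrier in electronic energy above the separated molecules at ωB97M-V/def2-TZVP//B3LYP-D3(BJ)/def2-SVP in the gas phase of the substituted carbon at substituted carbon path lies 1.2 kcal/mol above that of the substituted carbon at unsubstituted carbon path. The levels tried divide on this verdict, with some of them naming the other path.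

The two transition states can now be set side by side, one question at a time. In terms of progress, C3-C4 and C2-C1 are about equally far along at the transition state of the substituted carbon at unsubstituted carbon path. For the position along each path, the transition state is early in both paths. At the ylide ends, the two paths are about the same in the charge on C2 and the charge on C3, all at the transition state. Of the alkyne carbons, the calculation has C1 with a charge of -0.19 e at the transition state of the substituted carbon at unsubstituted carbon path and C4 with a charge of -0.10 e. The rival saddle point has C1 with a charge of -0.20 e at the transition state of the substituted carbon at substituted carbon path and C4 with a charge of -0.07 e.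

Beyond the saddle points lie the two ring products, and the reaction energy in electronic energy between the separate, relaxed molecules of the two sides at ωB97M-V/def2-TZVP//B3LYP-D3(BJ)/def2-SVP in the gas phase on the substituted carbon at unsubstituted carbon path, -81.4 kcal/mol, and that on the substituted carbon at substituted carbon path, -81.1 kcal/mol, are about the same. The level of the geometries offers one further comparison of the two saddle points: the barrier in electronic energy above the separated molecules at B3LYP-D3(BJ)/def2-SVP in the gas phase on the substituted carbon at unsubstituted carbon path, -2.9 kcal/mol, and that on the substituted carbon at substituted carbon path, -3.4 kcal/mol, are about the same.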